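The groups beside the moving bond stand out in this drawing: `C1c2c(c(ccc2OC1)F)CNc1[s:7][c:4]([c:3](n1)[CH3:8])-[c:5]1[cH:2]ccn[c:9]1[CH3:6]`. Next to the axis, C3 bears a methyl group, S7 is bare, C9 bears a methyl group and C2 bears a hydrogen. That bond, C5-C4, links a five-membered ring holding S7 to a six-membered ring holding a nitrogen. What happens here is a biaryl-type turn through the plane. At the top C9 faces S7 and C2 faces C3. OrbMol v2 (a neural network potential) supplied the energies and coordinates.

The forecaster began from the flat arrangement and saw that it could take either of a pair of forms. With the methyl groups facing each other the crowding looked severe, while the form in question set the methyl on C9 against S7 and H2 against the methyl on C3, an easier route that still carried a close contact on each side of the bond. The splayed outward angles of the five-membered ring seemed to ease both contacts somewhat, and the long bonds and soft electron cloud of the large sulfur relieved its contact only in part. Conjugation regained in the flat form looked able to recover only a little of that strain. The forecaster therefore placed the minimum at a strong twist short of perpendicular, where some overlap survived and the contacts were already relieved. The barrier was judged moderate, somewhat above that of a biaryl with a single ortho substituent and below that of a true double clash.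

The calculated path leads from the starting form over a saddle point to a form drawn alike. The twist about C5-C4 is about 70° at the outset, 0° at the top and about 70° at the finish. The guess of 62° for the twist at the start was about 8° too narrow. The dihedral angle C9-C5-C4-C3 measures 180° at the top. At the top, where C9 meets S7, H6···S7 is down to 2.64 Å. On the edge where C2 faces C3, the closest contact at the top is H2···H8 at 2.03 Å. The angle C9-C5-C4 goes from 122° through 125° at the top to 122°. The potential approximates ωB97M-V with def2-TZVPD. C5-C4 keeps the value 1.48 Å from start to end. The zero is the starting form, with gas-phase electronic energy. The path requires a climb of 7.0 kcal/mol to the saddle point. The barrier belongs to one initial conformer. For the barrier the guess, 7.0 kcal/mol, equals what was computed. The end minus the start is 0.1 kcal/mol, too little to call one the lower. Only this passage was computed, not the one that brings C9 past C3.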